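Start with what the drawings show. One partner, `[CH2:7]=[CH:5]N`, is a two-carbon alkene: C5 bears the amino group and C7 is the plain methylene end. The other, `C=[C:9]=[CH:2][CH2:1]O`, is an allene with a hydroxymethyl group on it: C9 is the central allene carbon, C2 is the allene carbon next to it, and C1 is the carbon that holds the hydroxyl group and the hydrogen H1. With labels, the step is `N[CH:5]=[CH2:7].C=[C:9]=[CH:2][CH2:1]O>>C=[C:9](/[CH:2]=[CH:1]\O)[CH:5](N)[CH3:7]`.

To reach the product `C=[C:9](/[CH:2]=[CH:1]\O)[CH:5]([CH3:7])N`, two bonds form and one breaks. C5-C9 forms, joining the amino-bearing carbon to the central allene carbon. C7-H1 forms, turning the methylene end into a methyl group. C1-H1 breaks. Around these, C1-C2 rises to a double bond, C9-C2 drops to a single bond, and C5-C7 drops to a single bond. The other double bond at C9, to the terminal methylene, stays as drawn. At the saddle point the reacting atoms C1, C2, C9, C5, C7 and H1 form a ring of six atoms. The geometries, the saddle point's and those of the minima on both sides, come from B3LYP-D3(BJ)/def2-SVP in the gas phase; the other levels are single points on them.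

How high is the barrier of this hydrogen transfer with carbon-carbon bond formation, and how much does the number depend on the level named beside it? A convention comes in here: barriers are counted from the separated molecules; unless something else is named they are given in electronic energy, in the gas phase, at B3LYP-D3(BJ)/def2-SVP.

The shifts are told ahead of the barriers, starting with the same level stripped of its added term. In electronic energy in the gas phase, the change from B3LYP-D3(BJ)/def2-SVP to B3LYP/def2-SVP//B3LYP-D3(BJ)/def2-SVP raises the barrier, counted from the separated molecules, by 7.5 kcal/mol. Next is a level with another name and another basis set. In electronic energy in the gas phase, the change from B3LYP-D3(BJ)/def2-SVP to M06-2X/def2-TZVP//B3LYP-D3(BJ)/def2-SVP raises the barrier, counted from the separated molecules, by 8.9 kcal/mol. The fourth level uses that same basis set. In electronic energy in the gas phase, the change from B3LYP-D3(BJ)/def2-SVP to ωB97M-V/def2-TZVP//B3LYP-D3(BJ)/def2-SVP raises the barrier, counted from the separated molecules, by 10.2 kcal/mol.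

What, then, are the barriers themselves? In the same order of levels, on the geometries optimised at B3LYP-D3(BJ)/def2-SVP, the saddle point's and those of the minima on both sides, the barrier in electronic energy above the separated molecules in the gas phase comes to 25.1 kcal/mol at B3LYP-D3(BJ)/def2-SVP, 32.5 kcal/mol at B3LYP/def2-SVP, 34.0 kcal/mol at M06-2X/def2-TZVP and 35.2 kcal/mol at ωB97M-V/def2-TZVP.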